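`C/[C:4](=[N:8]/O)[CH:9](C)[CH:5](C)[NH2:3]`

We have to make N8-H3 and to break N3-H3 and C9-C5. Along with these, C5-N3 rises to a double bond, C9-C4 rises to a double bond, and C4-N8 drops to a single bond. Let us write it out on the board, labels and all: `C/[C:4](=[N:8]/O)[CH:9](C)[CH:5](C)[NH2:3]>>C/[C:4]([NH:8]O)=[CH:9]/C.[H]/[N:3]=[CH:5]/C`. One molecule goes in and two come out. On the left, N3 carries H3 and is bonded to C5, C5 is bonded to C9, C9 is bonded to C4, and C4 is double-bonded to N8, which carries a hydroxyl group. So H3 passes from one nitrogen to the other, and the carbon chain is cut between C5 and C9. On the right, one fragment has C5 double-bonded to N3, with a methyl group on C5. The other has C4 double-bonded to C9 and single-bonded to N8, with the former H3 and the hydroxyl group on N8. Counting round, N8, H3, N3, C5, C9 and C4 are the reacting atoms, and at the transition state they form a ring of six atoms.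

Numbers come next, and we fix their terms. The level is B3LYP-D3(BJ)/def2-SVP in the gas phase and the energies are given in electronic energy, unless something else is named; a barrier is counted from the minimum at the reactant end of the path. By bond order is meant the Wiberg bond order in the IAO basis, by charge the IAO charge.

Let us put our ruler on N8-H3, N3-H3 and C9-C5. 2% into the stretch of the path in which the bonds change, the electronic energy at B3LYP-D3(BJ)/def2-SVP in the gas phase stands at 18.1 kcal/mol above the minimum at the reactant end of the path; N8-H3 is 2.24 Å long (bond order 0.02), N3-H3 is 1.02 Å long (0.90), C9-C5 is 1.84 Å long (0.79).

Do the bonds change together or one after the other? Along the path C9-C5 changes before N8-H3, and along the path C9-C5 changes before N3-H3. How far into the stretch does each of them reach the midpoint of its change? C9-C5 is half changed at 40% of the stretch of the path in which the bonds change. N8-H3 is half changed at 64% of that stretch, and N3-H3 is half changed at 64% of that stretch. The path runs in one stage.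

Where does the transition state lie? The transition state lies at 62% of the stretch of the path in which the bonds change, and judged by how far the bond changes have come, the transition state is central. How high does the path reach there? The climb comes out as a barrier of 46.4 kcal/mol in electronic energy above the minimum at the reactant end of the path at B3LYP-D3(BJ)/def2-SVP in the gas phase. Beside it stands a barrier of 53.4 kcal/mol in electronic energy above the minimum at the reactant end of the path at ωB97M-V/def2-TZVP//B3LYP-D3(BJ)/def2-SVP in the gas phase.

What do our three bonds look like at that point? 62% into the stretch of the path in which the bonds change, the electronic energy at B3LYP-D3(BJ)/def2-SVP in the gas phase stands at 46.4 kcal/mol above the minimum at the reactant end of the path; N8-H3 is 1.38 Å long (bond order 0.37), N3-H3 is 1.23 Å long (0.53), C9-C5 is 2.54 Å long (0.23). Which of them has come furthest at the transition state? At the transition state, N8-H3 is less advanced than C9-C5, and at the transition state, C9-C5 is further along than N3-H3.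

We put the ruler on N8-H3, N3-H3 and C9-C5 once more. 74% into the stretch of the path in which the bonds change, the electronic energy at B3LYP-D3(BJ)/def2-SVP in the gas phase stands at 38.6 kcal/mol above the minimum at the reactant end of the path; N8-H3 is 1.06 Å long (bond order 0.73), N3-H3 is 1.61 Å long (0.17), C9-C5 is 2.59 Å long (0.09).

The point at 74% of that stretch is not the path's end: its energy stands 13.3 kcal/mol above the minimum at the product end of the path. The whole step carries a 25.3 kcal/mol reaction energy in electronic energy between the minima at the two ends of the path at B3LYP-D3(BJ)/def2-SVP in the gas phase.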